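As drawn, `[H]/N=C(\O[CH2:5][OH:7])[CH:9]=[CH2:6]` is built around an imidate carbon that bears three things: the imine nitrogen, a vinyl group made of C9 and the terminal C6, and an oxygen that leads on to C5. C5 carries the hydrogen H5 and the hydroxyl oxygen O7, and O7 carries H7. The product `[H]/N=C(\O[CH:5]=[O:7])[CH2:9][CH3:6]` keeps the imidate core and has an ethyl group where the vinyl group was.

Which bonds have to change? C5-H5 breaks and O7-H7 breaks. C9-H5 forms and C6-H7 forms. C5-O7 rises to a double bond, and C9-C6 drops to a single bond. The reacting atoms C9, H5, C5, O7, H7 and C6 close a ring of six atoms at the transition state.

What would one expect from the structures alone? The forecaster reasoned that the new carbonyl group should make the product the more stable side. It reasoned that this would pull the transition state toward the reactant side, while the need to stretch two bonds to hydrogen at once would push it back, and the guess was a central transition state.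

On the height of the climb, the forecaster thought that the two hydrogens would be paired with the unsuitable alkene carbons. It reasoned that the hydroxyl oxygen should help H5 to leave C5, and that the ester oxygen should steady the growing carbonyl group.

On the sequence, the forecaster expected H5 to move as a hydride ahead of the proton. It reasoned that O7 would release H7 only once negative charge had built up on the alkene part, so that C5-H5 should change before C6-H7. The forecaster pictured a path in two stages through one transition state.

Two conventions are needed for what comes next. For the energies, the level is B3LYP-D3(BJ)/def2-SVP in the gas phase and the energies are given in electronic energy, unless something else is named; a barrier is counted from the minimum at the reactant end of the path. For the bonds, the charges are IAO charges and the bond orders are of Wiberg's kind, in the IAO basis.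

Where do the two hydrogens stand at the top of the path? The calculation finds that 49% into the stretch of the path in which the bonds change, the electronic energy at B3LYP-D3(BJ)/def2-SVP in the gas phase stands at 42.9 kcal/mol above the minimum at the reactant end of the path; C9-H5 is 1.53 Å long (bond order 0.31), C6-H7 is 1.31 Å long (0.51), C5-H5 is 1.24 Å long (0.61), O7-H7 is 1.32 Å long (0.38). As to the place of the summit, the transition state lies at 49% of the stretch of the path in which the bonds change. On its position: the blind forecast that the transition state would be central holds: judged by how far the bond changes have come, the transition state is central.

How high is that summit? The calculation gives a barrier of 42.9 kcal/mol in electronic energy above the minimum at the reactant end of the path at B3LYP-D3(BJ)/def2-SVP in the gas phase. On the same geometries it gives a barrier of 47.6 kcal/mol in electronic energy above the minimum at the reactant end of the path at ωB97M-V/def2-TZVP//B3LYP-D3(BJ)/def2-SVP in the gas phase. On the height: the blind forecast of 42.0 kcal/mol for the barrier in electronic energy above the minimum at the reactant end of the path at B3LYP-D3(BJ)/def2-SVP in the gas phase came out 0.9 kcal/mol too low, which counts as a hit.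

Do the four bonds to hydrogen change as one group or in turn? For the proton's pair, O7-H7 reaches half of its change at 46% of the stretch of the path in which the bonds change, and C6-H7 reaches half of its change at 48% of that stretch. For the pair of H5, C5-H5 reaches half of its change at 57% of that stretch, and C9-H5 reaches half of its change at 58% of that stretch. On the sequence: the blind forecast that C5-H5 would change before C6-H7 along the path has the numbers leaning against it: they put C6-H7 ahead, though not by enough on every measure for a firm call. On the shape of the path: the forecast that the path would run in two stages does not hold: the path has a single stage.

What remains is to look at the product end, where H5 and H7 should be found on the ethyl carbons and C5 and O7 stand without them. The calculation finds that 99% into the stretch of the path in which the bonds change, the electronic energy at B3LYP-D3(BJ)/def2-SVP in the gas phase stands at 0.4 kcal/mol above the minimum at the reactant end of the path; C9-H5 is 1.11 Å long (bond order 0.89), C6-H7 is 1.08 Å long (0.91), C5-H5 is 1.87 Å long (0.05), O7-H7 is 1.78 Å long (0.04).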